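`CC(=O)N1[CH2:9][CH:8]=[C:5](C2CC2)[CH2:6]1`

An acetyl group sits on the ring nitrogen, and both carbons that give up hydrogen, C9 and C6, are bonded directly to that nitrogen. A cyclopropyl group sits on C5, which is bonded to C6 and carries the ring double bond to C8. C9 is the neighbour of C8, so each reacting carbon stands next to one end of that double bond. The reaction as drawn is `CC(=O)N1[CH2:9][CH:8]=[C:5](C2CC2)[CH2:6]1>>CC(=O)n1[cH:9][cH:8][c:5](C2CC2)[cH:6]1.[H][H]`. As drawn, from left to right, this step is a loss of dihydrogen from a five-membered ring (a 1,4-elimination across the ring). Two bonds break, H9-C9 and C6-H6, and one forms, H9-H6. The ring keeps its five atoms. With the product ring drawn in alternating bonds, C9-C8 and C5-C6 gain double-bond character, and C8-C5 drops to a single bond.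

How high does the saddle point of this step lie above the reactant? What reaction energy goes with it, and how far do both numbers differ from one level to another? The saddle point and the minima on both sides were optimised at B3LYP-D3(BJ)/def2-SVP, and every other level named here is a single point on those structures. What follows is electronic energy at B3LYP-D3(BJ)/def2-SVP in the gas phase, with each barrier counted from the reactant at its lowest located minimum, wherever nothing else is named. For the geometry's own level, the calculation arrives at a barrier that comes to 58.1 kcal/mol above the reactant at its lowest located minimum, in electronic energy at B3LYP-D3(BJ)/def2-SVP in the gas phase. The two sides of the step are separated by a reaction energy that comes to 16.2 kcal/mol between the separate, relaxed molecules of the two sides, in electronic energy at B3LYP-D3(BJ)/def2-SVP in the gas phase.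

The first change concerns the basis set alone, with the functional kept. This single point places the saddle point at a barrier that comes to 59.0 kcal/mol above the reactant at its lowest located minimum, in electronic energy at B3LYP-D3(BJ)/def2-TZVP//B3LYP-D3(BJ)/def2-SVP in the gas phase. The two sides now stand at a reaction energy that comes to 15.0 kcal/mol between the separate, relaxed molecules of the two sides, in electronic energy at B3LYP-D3(BJ)/def2-TZVP//B3LYP-D3(BJ)/def2-SVP in the gas phase. In electronic energy in the gas phase, the change from B3LYP-D3(BJ)/def2-SVP to B3LYP-D3(BJ)/def2-TZVP//B3LYP-D3(BJ)/def2-SVP moves the barrier, counted from the reactant at its lowest located minimum, by 0.9 kcal/mol: the two values count as about the same.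

The next change concerns the functional alone, with the basis set of the optimisation kept. Here the step comes out with a barrier that comes to 57.8 kcal/mol above the reactant at its lowest located minimum, in electronic energy at PBE0-D3(BJ)/def2-SVP//B3LYP-D3(BJ)/def2-SVP in the gas phase. Its two sides are given a reaction energy that comes to 20.0 kcal/mol between the separate, relaxed molecules of the two sides, in electronic energy at PBE0-D3(BJ)/def2-SVP//B3LYP-D3(BJ)/def2-SVP in the gas phase. In electronic energy in the gas phase, the change from B3LYP-D3(BJ)/def2-SVP to PBE0-D3(BJ)/def2-SVP//B3LYP-D3(BJ)/def2-SVP moves the barrier, counted from the reactant at its lowest located minimum, by 0.3 kcal/mol: the two values count as about the same.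

Three levels are left, each with a different functional on the larger-numbered basis set of the first change. What do they give for this saddle point? The first of the three yields a barrier that comes to 62.2 kcal/mol above the reactant at its lowest located minimum, in electronic energy at M06-2X/def2-TZVP//B3LYP-D3(BJ)/def2-SVP in the gas phase. For the two sides it yields a reaction energy that comes to 15.8 kcal/mol between the separate, relaxed molecules of the two sides, in electronic energy at M06-2X/def2-TZVP//B3LYP-D3(BJ)/def2-SVP in the gas phase. In electronic energy in the gas phase, the change from B3LYP-D3(BJ)/def2-SVP to M06-2X/def2-TZVP//B3LYP-D3(BJ)/def2-SVP raises the barrier, counted from the reactant at its lowest located minimum, by 4.1 kcal/mol.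

The second of the three returns a barrier that comes to 62.7 kcal/mol above the reactant at its lowest located minimum, in electronic energy at ωB97X-D/def2-TZVP//B3LYP-D3(BJ)/def2-SVP in the gas phase. Its value for the two sides is a reaction energy that comes to 18.8 kcal/mol between the separate, relaxed molecules of the two sides, in electronic energy at ωB97X-D/def2-TZVP//B3LYP-D3(BJ)/def2-SVP in the gas phase. In electronic energy in the gas phase, the change from B3LYP-D3(BJ)/def2-SVP to ωB97X-D/def2-TZVP//B3LYP-D3(BJ)/def2-SVP raises the barrier, counted from the reactant at its lowest located minimum, by 4.6 kcal/mol.

The third of the three returns a barrier that comes to 61.0 kcal/mol above the reactant at its lowest located minimum, in electronic energy at ωB97M-V/def2-TZVP//B3LYP-D3(BJ)/def2-SVP in the gas phase. For the two sides, this single point stands at a reaction energy that comes to 17.8 kcal/mol between the separate, relaxed molecules of the two sides, in electronic energy at ωB97M-V/def2-TZVP//B3LYP-D3(BJ)/def2-SVP in the gas phase. In electronic energy in the gas phase, the change from B3LYP-D3(BJ)/def2-SVP to ωB97M-V/def2-TZVP//B3LYP-D3(BJ)/def2-SVP raises the barrier, counted from the reactant at its lowest located minimum, by 2.9 kcal/mol.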